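`Fc1ccccc1-c1cccc[n:6]1.C[C:5](=[O:3])[O:1][OH:4]`

The reacting nitrogen N6 is a ring atom of a pyridine, and the ring carbon next to it carries a fluorophenyl group; the reacting oxygen O4 of the peracid carries H4 and is joined to O1, which is joined to the acyl carbon C5. The step as drawn is `Fc1ccccc1-c1cccc[n:6]1.C[C:5](=[O:3])[O:1][OH:4]>>Fc1ccccc1-c1cccc[n+:6]1[O-:4].C[C:5]([OH:3])=[O:1]`. The step drawn here, read from left to right, is an oxidation of a pyridine at nitrogen to its N-oxide by a peracid. On the left stand two molecules. One is `Fc1ccccc1-c1cccc[n:6]1`, two six-membered rings joined by a single carbon-carbon bond: a pyridine ring, in which N6 is bonded to two ring carbons and bears no formal charge, and a benzene ring with a fluorine on the carbon neighbouring that link. The other is `C[C:5](=[O:3])[O:1][OH:4]`, peracetic acid: C5 carries a methyl group, a double bond to O3 and a single bond to O1, and the chain runs on from O1 through O4 to H4. On the right stand two molecules as well. One is `[O-:4][n+:6]1ccccc1-c1ccccc1F`, in which O4 is bonded to N6 alone and carries a formal negative charge, while N6 carries a formal positive charge. The other is `C[C:5](=[O:1])[OH:3]`, acetic acid, in which O3 bears the former H4. Two bonds are new, N6-O4 and H4-O3. Two bonds are gone, O4-O1 and O4-H4. O4 passes from O1 to N6, and H4 passes from O4 to O3. C5-O3 drops to a single bond, and O1-C5 rises to a double bond. Reaction energies are differences between the separate, relaxed molecules of the two sides; electronic energies in the gas phase are used throughout; the geometries come from B3LYP-D3(BJ)/def2-SVP and stay the same at both levels. This step's reaction energy reads -23.5 kcal/mol at B3LYP-D3(BJ)/def2-SVP and -22.6 kcal/mol at B3LYP-D3(BJ)/def2-TZVP; the shift is +0.9 kcal/mol. Within the class, over 58 counted steps, the shift has a median of +0.9 kcal/mol, eight of ten from +0.8 kcal/mol to +1.5 kcal/mol; among those counted, this step lies inside that span. With a further step of this class in hand, its reaction energy at B3LYP-D3(BJ)/def2-SVP plus 0.9 kcal/mol stands for the one at B3LYP-D3(BJ)/def2-TZVP, allowing 0.6 kcal/mol (how far the span above reaches from its median); what the margin covers is the shift's spread among the counted steps, not the error of either level. Worked on this step, -23.5 kcal/mol plus 0.9 kcal/mol makes -22.6 kcal/mol: the value at B3LYP-D3(BJ)/def2-TZVP, to the tenth.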